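Which bonds have to be made and broken between the labelled atoms of `COc1ccc(/[CH:2]=[N+:1](/C)[O-:4])cc1.FC(F)(F)[C:6]#[CH:5]>>COc1ccc([C@H:2]2[N:1](C)[O:4][C:6](C(F)(F)F)=[CH:5]2)cc1`?

The step drawn here, read from left to right, is a 1,3-dipolar cycloaddition of a nitrone to an alkyne.

Two bonds form, C2-C5 and O4-C6, and the drawing marks no bond as broken. C2-N1 drops to a single bond. C5-C6 is a triple bond on the left and a double bond on the right.

What sits at these atoms in the two starting molecules? In the nitrone, C2 carries one hydrogen and a benzene ring with a methoxy group para to C2. N1 carries a methyl group and O4; the formal positive charge stands on N1 and the formal negative charge on O4. The other molecule is a terminal alkyne: C5 carries a hydrogen and C6 the trifluoromethyl group.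

Which end of the alkyne meets which end of the nitrone? The hydrogen-bearing carbon C5 bonds to C2, and the trifluoromethyl-bearing carbon C6 bonds to O4.

What does the product look like? It is a five-membered ring, running C2, N1, O4, C6, C5 and back to C2, and its one ring double bond lies between C5 and C6. N1 and O4 carry no formal charge in it. C2 now bears four different substituents, the hydrogen, the aryl ring, N1 and C5, and it is drawn as a stereocentre with one defined configuration.

A solvent model enters by single points alone, on the geometries optimised in the gas phase; all barriers rest on electronic energies from B3LYP-D3(BJ)/def2-SVP; each barrier stands above the separated molecules. This step's barrier stands at 6.6 kcal/mol in the gas phase and at 8.0 kcal/mol in a conductor-like polarizable continuum model of toluene: a change of +1.4 kcal/mol. Looking at all 474 counted steps of this class, the shift of the barrier has +2.1 kcal/mol as its median and +1.3 kcal/mol to +2.7 kcal/mol as the span of eight in ten; this step, itself counted, lies within that span. Should a further step of the class come up, add 2.1 kcal/mol to its barrier in the gas phase to estimate the one in the conductor-like model of toluene, the margin being 0.8 kcal/mol (so far does the span reach from its median); the margin tells how well the one medium's barrier can stand in for the other's, nothing on the continuum model's accuracy. On the present step 6.6 kcal/mol plus 2.1 kcal/mol comes out at 8.7 kcal/mol; in the conductor-like model of toluene the calculation finds 8.0 kcal/mol; the gap, 0.7 kcal/mol, lies inside the margin; the barrier in the gas phase, left as it is, lies 1.4 kcal/mol from the value computed in the conductor-like model of toluene.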